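Two bonds have to be made in `c1csc([C:6]#[N+:7][O-:3])c1.CO[CH:9]=[CH2:8]>>CO[C@@H:9]1[O:3][N:7]=[C:6](c2cccs2)[CH2:8]1`: C6-C8 and O3-C9. C6 carries the thiophene ring, C9 carries the methoxy group, and C8 is the methylene end of the alkene. C8-C9 drops to a single bond. C6-N7 is drawn triple on the left and double on the right. The five atoms O3, N7, C6, C8 and C9 make up the new ring of the product. As drawn, from left to right, this step is a 1,3-dipolar cycloaddition of a nitrile oxide to an alkene.

How high is the climb to the transition state, in which kind of energy, and counted from where? In what follows, energies are given in electronic energy at ωB97M-V/def2-TZVP//B3LYP-D3(BJ)/def2-SVP in the gas phase and a barrier is counted from the separated molecules, unless something else is named. The calculation finds a 12.5 kcal/mol barrier above the separated molecules, in electronic energy at ωB97M-V/def2-TZVP//B3LYP-D3(BJ)/def2-SVP in the gas phase.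

The next kind of energy adds the zero-point term, and here the step has a 12.8 kcal/mol barrier above the separated molecules, in electronic energy with zero-point energy at ωB97M-V/def2-TZVP//B3LYP-D3(BJ)/def2-SVP in the gas phase. Enthalpy comes next, with a 12.6 kcal/mol barrier above the separated molecules, in enthalpy at ωB97M-V/def2-TZVP//B3LYP-D3(BJ)/def2-SVP in the gas phase.

The free energy of activation is the free energy of the transition state minus that of the starting point, the quantity that enters a rate expression. The harmonic treatment gives a 24.3 kcal/mol barrier above the separated molecules, in free energy (harmonic, 1 atm) at ωB97M-V/def2-TZVP//B3LYP-D3(BJ)/def2-SVP in the gas phase. For the low modes, the treatment after Grimme gives a 25.3 kcal/mol barrier above the separated molecules, in free energy (low modes after Grimme, 1 atm) at ωB97M-V/def2-TZVP//B3LYP-D3(BJ)/def2-SVP in the gas phase. Each of these two treatments also comes with a second standard state: the harmonic one has a 22.4 kcal/mol barrier above the separated molecules, in free energy (harmonic, 1 M) at ωB97M-V/def2-TZVP//B3LYP-D3(BJ)/def2-SVP in the gas phase, and the one after Grimme has a 23.4 kcal/mol barrier above the separated molecules, in free energy (low modes after Grimme, 1 M) at ωB97M-V/def2-TZVP//B3LYP-D3(BJ)/def2-SVP in the gas phase.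

What happens if the count begins elsewhere? The step also has a 16.5 kcal/mol barrier above the complex of the two partners, in electronic energy at ωB97M-V/def2-TZVP//B3LYP-D3(BJ)/def2-SVP in the gas phase. The same zero in enthalpy carries a 15.5 kcal/mol barrier above the complex of the two partners, in enthalpy at ωB97M-V/def2-TZVP//B3LYP-D3(BJ)/def2-SVP in the gas phase. With the harmonic treatment, it carries an 18.3 kcal/mol barrier above the complex of the two partners, in free energy (harmonic, 1 atm) at ωB97M-V/def2-TZVP//B3LYP-D3(BJ)/def2-SVP in the gas phase. With the low modes after Grimme, it carries a 17.6 kcal/mol barrier above the complex of the two partners, in free energy (low modes after Grimme, 1 atm) at ωB97M-V/def2-TZVP//B3LYP-D3(BJ)/def2-SVP in the gas phase.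

The step leads to the ring. It has a -51.0 kcal/mol reaction energy between the minima at the two ends of the path, in electronic energy at ωB97M-V/def2-TZVP//B3LYP-D3(BJ)/def2-SVP in the gas phase. It also shows a -41.1 kcal/mol reaction energy between the minima at the two ends of the path, in electronic energy at B3LYP-D3(BJ)/def2-SVP in the gas phase.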